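The ring of atoms in which the bonds change belongs to the saddle point of `C[C:5]#[N+:2][O-:6].COc1ccc(C[C:7]#[CH:1])cc1>>COc1ccc(C[c:7]2[o:6][n:2][c:5](C)[cH:1]2)cc1`, and it has five members: C5, N2 and O6 from one molecule, C1 and C7 from the other.

As drawn, from left to right, this step is a 1,3-dipolar cycloaddition of a nitrile oxide to an alkyne.

The nitrile oxide is `C[C:5]#[N+:2][O-:6]`. Its reacting chain runs C5, N2, O6: C5 carries a methyl group and is joined to N2 by a triple bond, N2 bears the formal positive charge, and O6, a terminal oxygen, bears the formal negative charge. The alkyne is `COc1ccc(C[C:7]#[CH:1])cc1`. C1 is its terminal carbon and carries one hydrogen. C7, joined to C1 by the triple bond, carries a methylene group, and that methylene group links the alkyne to a benzene ring with a methoxy group para to it. The benzene ring, the methoxy group and the methyl group on C5 stand outside the reacting atoms.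

The drawn product pairs C5 with C1 and O6 with C7, so the carbon with the methyl group is bonded to the terminal alkyne carbon, and the oxygen to the carbon that carries the methylene group. Two bonds form, C5-C1 and O6-C7. C5-N2, a triple bond in the nitrile oxide, drops to a double bond in a Kekulé drawing of the product, and C1-C7, a triple bond in the alkyne, drops to a double bond in the same drawing. N2-O6 is drawn as a single bond on both sides.

The product, `COc1ccc(C[c:7]2[o:6][n:2][c:5](C)[cH:1]2)cc1`, is a neutral isoxazole: in the new ring O6 stands next to N2, C1 keeps its hydrogen, C5 bears the methyl group, and C7 bears the methylene group with its benzene ring.

B3LYP-D3(BJ)/def2-SVP, gas phase, for energies, geometries and harmonic frequencies alike; in this class two molecules meet at the saddle point, and both barriers count from the separated molecules.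

Zero-point energy is what a molecule's vibrations keep at absolute zero; a barrier takes in its change from starting point to saddle point.

In electronic energy 10.6 kcal/mol, with zero-point energy 11.0 kcal/mol: this reaction's correction comes to +0.4 kcal/mol.

Four in five of 118 counted reactions of the class show a correction from +0.3 kcal/mol to +1.0 kcal/mol, median +0.6 kcal/mol.

What to try on a further reaction of the class: add 0.6 kcal/mol, allow a margin of 0.4 kcal/mol; at least four cases in five stayed inside that.

For this reaction the sum is 11.2 kcal/mol, the computed barrier 11.0 kcal/mol: a gap of 0.2 kcal/mol, inside the margin.

How often such an estimate holds was counted on some computed cases of the class; for further cases it may hold less often.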